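`CC(=O)[C:3]([CH-:1][N+:9](C)=[CH2:2])=[C:8](C)[CH3:4]>>CC(=O)/[C:3](=[CH:1]/[N:9](C)[CH3:2])[C:8](C)=[CH2:4]`

`CC[C:3]([CH-:1][N+:9](C)=[CH2:2])=[C:8](C)[CH3:4]>>CC/[C:3](=[CH:1]/[N:9](C)[CH3:2])[C:8](C)=[CH2:4]`

The two reactions shown share their class: either one, taken from left to right as drawn, is a [1,6] shift of hydrogen from a methyl group, cis to the dipole on the far carbon of the vinyl group, to the methylene end of a vinyl azomethine ylide, giving an N-methyl-1-aminodiene.

The acetyl member and the ethyl member share one reacting framework and one set of named atoms. The left-hand side of each is a vinyl azomethine ylide: C1 carries the formal negative charge and N9 the formal positive charge. N9 is joined to C1, to a methyl group and, by a double bond, to the methylene carbon C2. C1 is joined to C3, which is double-bonded to C8. C8 bears two methyl groups, and one of them is C4, which holds H4. The right-hand side of each is an uncharged aminodiene: N9 carries two methyl groups, one of them C2, and the diene consists of C1, C3, C8 and C4. The H4-C2 bond is new, and the H4-C4 bond is lost. C3-C1 rises to a double bond, and C4-C8 rises to a double bond. C8-C3 drops to a single bond, and N9-C2 drops to a single bond. The one group changed is the acetyl group of the acetyl member, which is the ethyl group in the ethyl member. On both sides it stands on C3, an atom whose bonds change. The acetyl group is joined to C3 through its carbonyl carbon, the ethyl group through its methylene carbon.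

Neither the kind of energy nor the level changes: each number is an electronic reaction energy at B3LYP-D3(BJ)/def2-SVP; one definition serves both members: right-hand side less left-hand side, taken between the reactant and the product, each at its lowest located minimum; reaction energies are ranked with their signs, the more negative being the lower, and not ranked at 1.0 kcal/mol or less apart; the four numbers rest on the structures optimised in the gas phase. The acetyl member's reaction energy in the gas phase amounts to -28.3 kcal/mol, the ethyl member's to -22.2 kcal/mol; the two differ by 6.1 kcal/mol, with the acetyl member the lower. For the reaction energy in a conductor-like polarizable continuum model of toluene the calculation returns -28.7 kcal/mol for the acetyl member and -21.7 kcal/mol for the ethyl member; the acetyl member's reaction energy is the lower of the two, by 7.0 kcal/mol. The ethyl member's reaction energy less the acetyl member's equals the energy of an exchange on paper, in which the ethyl member's reaction runs forwards and the acetyl member's backwards. Putting the conductor-like model of toluene in place of the gas phase shifts the acetyl member's reaction energy by -0.4 kcal/mol and the ethyl member's by +0.5 kcal/mol; the difference was +6.1 kcal/mol and becomes +7.0 kcal/mol: a change of 0.9 kcal/mol. Within the class (58 counted pairs from 63 reactions), one reaction energy shifts by 0.4 kcal/mol and a pair's difference by 0.7 kcal/mol (median sizes); in eight pairs out of ten the difference changes by 1.0 kcal/mol at most; for the 51 pairs that can be ranked in the gas phase, the ranking in the conductor-like model of toluene is the same in 51, reversed in none and too close to call in none; this pair is one of the pairs counted for the class. For a pair of the class that was not counted, the difference in the gas phase serves as the estimate in the conductor-like model of toluene, to within 1.0 kcal/mol eight times out of ten; the lower member stays the lower in 51 of 51 pairs that can be ranked; single reaction energies are shifted no more than differences in this class: 0.4 kcal/mol against 0.7 kcal/mol in the median; the 1.0 kcal/mol reflects how the differences scatter, not how accurate the continuum model is. This pair's own difference changes by 0.9 kcal/mol between the two settings, within the rule's 1.0 kcal/mol; in the gas phase as in the conductor-like model of toluene, the lower reaction energy belongs to the acetyl member.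

How often such an estimate holds was counted on some computed cases of the class; for further cases it may hold less often.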